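The ring of atoms in which the bonds change can be read from the reaction as drawn: `CC(=O)[C:9]#[N+:6][O-:5].CO[C:8]#[CH:4]>>CO[c:8]1[c:9](C(C)=O)[n:6][o:5][cH:4]1`. At the saddle point the reacting atoms form a ring of five atoms, three from one molecule and two from the other. The step drawn here, read from left to right, is a 1,3-dipolar cycloaddition of a nitrile oxide to an alkyne.

Which molecule brings which atoms? The nitrile oxide `CC(=O)[C:9]#[N+:6][O-:5]` brings the chain C9, N6, O5. C9 is triply bonded to N6, N6 carries the formal positive charge, and O5 carries the formal negative charge. The alkyne `[CH:4]#[C:8]OC` brings C8 and C4, joined by a triple bond.

Which new bonds join the two molecules? Two bonds form. C9-C8 forms between the carbon end of the nitrile oxide chain and the alkyne carbon that carries the ether oxygen. O5-C4 forms between the oxygen end of that chain and the terminal alkyne carbon. Each end of the chain is now tied to one end of the alkyne, so a ring closes.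

What becomes of the bonds already there? Nothing is drawn as broken in this step. C9-N6 and C8-C4 are triple bonds on the left of the arrow and ring bonds on the right. N6 and O5 stay bonded to each other, and the formal charges drawn on them are absent from the product.

What do the reacting atoms carry? C9 bears the acetyl group: its carbonyl carbon is bonded directly to C9 and holds a methyl group. C8 bears the methoxy group through its oxygen. C4 bears one hydrogen. N6 and O5 bear no substituent at all.

Where do these groups end up? The product `CO[c:8]1[cH:4][o:5][n:6][c:9]1C(C)=O` is an isoxazole, a ring of five atoms as drawn. Walking round it gives C8, C9, N6, O5, C4 and back to C8. The methoxy group and the acetyl group stand on neighbouring ring atoms, joined through the new bond C9-C8. The hydrogen on C4 stands next to the ring oxygen O5.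

At B3LYP-D3(BJ)/def2-SVP in the gas phase: electronic energies, counted from the complex of the two partners; a bond's progress is the share made of its change in Wiberg bond order between the path's two ends. The barrier comes to 16.1 kcal/mol, the reaction energy to -77.3 kcal/mol. The saddle point in numbers: C9-C8 2.24 Å (bond order 0.26) and O5-C4 2.33 Å (bond order 0.20). There the two forming bonds have come 20% of their way on the mean; in its class, 118 steps computed alike, the median is 18% and eight of ten lie between 16% and 20%: this step lies at the upper edge of that span, within a point of its end. Halved at the median of their reaction energies, -76.2 kcal/mol, these steps show a median of 17% at the saddle points of the more downhill half and of 19% in the other half: in this class the bonds have come less far at the saddle points of the more downhill steps; this step is of the more downhill half. Beside two other classes computed alike, from the most downhill on, each with its median reaction energy and the median of how far the bonds have come at its saddle points: this step's class, 118 steps: -76.2 kcal/mol, 18%; a 4 pi electrocyclic ring closure of a pentadienyl cation, 43 steps: -19.5 kcal/mol, 29%; a [2+2] cycloreversion of a beta-lactone to a ketene and a carbonyl compound, 143 steps: +25.4 kcal/mol, 62%. A next step of this step's class has 2 points to allow for around the class's median: eight of ten or more of its steps keep within that; less far the more downhill that next step is.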